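How high is the barrier for this step, and how long are the new bonds at its transition state?

Let us begin with the drawn structures: `c12ccccc1nc(s2)C(/[CH:2]=[CH:9]/c1cccc(c1)Cl)=O.[CH:1]1=[CH:3][CH:5]=[CH:4]C1.c1c(NC(NC2CCCCC2)=S)cc(cc1C(F)(F)F)C(F)(F)F>>[CH:3]1=[CH:5][C@@H:4]2[C@@H:9](c3cc(ccc3)Cl)[C@H:2](C(=O)c3nc4c(cccc4)s3)[C@H:1]1C2.FC(F)(F)c1cc(NC(NC2CCCCC2)=S)cc(c1)C(F)(F)F`. Read left to right, the step is a Diels-Alder reaction of an unsaturated carbonyl compound with a thiourea beside it. Look at the labels on the left. The double bond between C2 and C9 carries the ketone on C2 and the chlorophenyl group on C9. The cyclopentadiene has double bonds between C4 and C5 and between C3 and C1, and a methylene group joins C4 to C1. The aryl cyclohexyl thiourea is drawn the same on both sides. Now look at the right. C9-C4 forms, and C2-C1 forms. C2-C9 becomes single, C4-C5 and C3-C1 drop to single bonds, and C5-C3 becomes double.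

Before any calculation, consider a forecast. The forecaster was given the structures, the bonds that change, the method and what was asked, and no number. The forecaster reasoned that the electron-poor ring on the ketone should make the alkene a strongly activated acceptor. The forecaster thought that the thiourea would bind the carbonyl oxygen through its nitrogen-hydrogen groups and that this would draw further electron density from the alkene. It reasoned that C9 should be the electrophilic end, with the diene terminus C4 attacking there first. Negative charge should then build on C2, so C2-C1 should form more slowly. The chlorophenyl group on C9 might moderate that lead, but binding at the carbonyl should amplify the unevenness. The forecaster expected C9-C4 to be clearly shorter than C2-C1 in the transition state. For the barrier, the forecaster reasoned that a reactive diene and a strong acceptor should keep it down. It argued that the aryl group on C9 would cost conjugation and raise the barrier relative to a simple enone. It concluded on a single value that balanced these effects.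

Now to the calculation. Both geometries and energies were produced by OrbMol v2, which is a neural network potential. The potential approximates ωB97M-V/def2-TZVPD. Energies and geometries both include a correction from a small network taught on like steps at the potential's target DFT level. The scale is gas-phase electronic energy, from the starting minimum; at the reactant end the molecules form a single complex.

Overall, this step has a reaction energy of -19.2 kcal/mol from start to end of the path, with the products together as one complex. For the forward step there is a 16.3 kcal/mol barrier. The blind forecast of 17.0 kcal/mol for the barrier was 0.7 kcal/mol too high. The start is one located arrangement of the partners, in one conformer, which need not be the lowest.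

Let us look at the bonds next. Bond orders are Wiberg's, taken from GFN2-xTB. The new bonds come out with a C9-C4 separation of 1.57 Å at the product end of the path and a C2-C1 distance of 1.58 Å at the product end of the path. The forming bonds carry a C9-C4 bond order of 0.43 at the transition state and a C2-C1 bond order of 0.19. Among the bonds present in the reactants, the computation yields a C2-C9 bond order of 1.36, a C4-C5 bond order of 1.38 and a C5-C3 bond order of 1.40. Next to them stands a C3-C1 bond order of 1.51.

Now the distances you asked about. The optimised structure shows C9-C4 at 2.01 Å at the saddle point. The guess of 2.05 Å for C9-C4 came out 0.04 Å too long. For the other new bond, the same structure shows C2-C1 measuring 2.45 Å in the transition structure. The forecast of 2.70 Å for C2-C1 turned out 0.25 Å too long. The carbonyl group on the alkene lies under the diene (endo), and the other approach is not told here.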